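The question is how far the barrier of one cycloaddition step differs from level to level on a single set of optimised structures.

In `CC[C:1]#[N+:3][CH2-:2]`, C1 carries an ethyl group and is bonded to N3, which bears a formal positive charge; N3 is also bonded to C2, a methylene end with a formal negative charge. In `C[C:4]#[C:9]c1ccccc1F`, the triple bond C9-C4 has a methyl group on C4 and a fluorophenyl group on C9, with the fluorine on the ring carbon next to the one attached to C9. The whole step, as drawn, is `CC[C:1]#[N+:3][CH2-:2].C[C:4]#[C:9]c1ccccc1F>>CC[C:1]1=[N:3][CH2:2][C:4](C)=[C:9]1c1ccccc1F`. As drawn, from left to right, this step is a 1,3-dipolar cycloaddition of a nitrile ylide to an alkyne. C1-C9 and C2-C4 are the two bonds that form, and C1, N3, C2, C4 and C9 make up the five-membered ring of `CC[C:1]1=[N:3][CH2:2][C:4](C)=[C:9]1c1ccccc1F`. C9-C4 and C1-N3, drawn triple on the left, are drawn double on the right.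

The saddle point and the minima on both sides were optimised at B3LYP-D3(BJ)/def2-SVP; every other level here is a single point on those structures. The level is B3LYP-D3(BJ)/def2-SVP in the gas phase, the energies are given in electronic energy and a barrier is counted from the separated molecules, unless something else is named. What does each other level do to the barrier, and in which direction? What are the barriers themselves, level by level? And what is the reaction energy at each level?

Start with the two levels whose names share the functional of the geometry's own level. For the first of the pair, with B3LYP-D3(BJ)/def2-SVP as the reference, B3LYP/6-31G(d)//B3LYP-D3(BJ)/def2-SVP gives a barrier, counted from the separated molecules, that is 6.7 kcal/mol higher, in electronic energy in the gas phase (this shift includes the effect of dropping the dispersion correction). For the second, with B3LYP-D3(BJ)/def2-SVP as the reference, B3LYP-D3(BJ)/6-31G(d)//B3LYP-D3(BJ)/def2-SVP gives a barrier, counted from the separated molecules, that is 1.3 kcal/mol lower, in electronic energy in the gas phase.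

Three levels with other functionals remain, each taken in turn. For the first of the three, with B3LYP-D3(BJ)/def2-SVP as the reference, M06-2X/6-311+G(d,p)//B3LYP-D3(BJ)/def2-SVP gives a barrier, counted from the separated molecules, that is 2.4 kcal/mol higher, in electronic energy in the gas phase. For the second, with B3LYP-D3(BJ)/def2-SVP as the reference, PBE0-D3(BJ)/def2-TZVP//B3LYP-D3(BJ)/def2-SVP gives a barrier, counted from the separated molecules, that is 1.2 kcal/mol higher, in electronic energy in the gas phase. For the third, with B3LYP-D3(BJ)/def2-SVP as the reference, ωB97M-V/def2-TZVP//B3LYP-D3(BJ)/def2-SVP gives a barrier, counted from the separated molecules, that is 3.2 kcal/mol higher, in electronic energy in the gas phase.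

With the shifts told, the barriers themselves come in the same order, headed by the geometry's own level. One set of structures, the saddle point and the minima on both sides as optimised at B3LYP-D3(BJ)/def2-SVP, gives a barrier in electronic energy above the separated molecules in the gas phase of 5.0 kcal/mol at B3LYP-D3(BJ)/def2-SVP, 11.7 kcal/mol at B3LYP/6-31G(d), 3.7 kcal/mol at B3LYP-D3(BJ)/6-31G(d), 7.4 kcal/mol at M06-2X/6-311+G(d,p), 6.2 kcal/mol at PBE0-D3(BJ)/def2-TZVP and 8.2 kcal/mol at ωB97M-V/def2-TZVP.

Now the two ends of the path, from the two starting molecules to the ring. The geometry's own level gives a -91.3 kcal/mol reaction energy in electronic energy between the separate, relaxed molecules of the two sides at B3LYP-D3(BJ)/def2-SVP in the gas phase. The pair that shares its functional gives a -85.6 kcal/mol reaction energy in electronic energy between the separate, relaxed molecules of the two sides at B3LYP/6-31G(d)//B3LYP-D3(BJ)/def2-SVP in the gas phase and a -94.9 kcal/mol reaction energy in electronic energy between the separate, relaxed molecules of the two sides at B3LYP-D3(BJ)/6-31G(d)//B3LYP-D3(BJ)/def2-SVP in the gas phase. The first of the other three levels gives a -92.4 kcal/mol reaction energy in electronic energy between the separate, relaxed molecules of the two sides at M06-2X/6-311+G(d,p)//B3LYP-D3(BJ)/def2-SVP in the gas phase. The second gives a -97.0 kcal/mol reaction energy in electronic energy between the separate, relaxed molecules of the two sides at PBE0-D3(BJ)/def2-TZVP//B3LYP-D3(BJ)/def2-SVP in the gas phase. The third gives a -95.8 kcal/mol reaction energy in electronic energy between the separate, relaxed molecules of the two sides at ωB97M-V/def2-TZVP//B3LYP-D3(BJ)/def2-SVP in the gas phase.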